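`CC1(C)C[C@@H:3]2[CH:5]=[N:2][C@H:4]1[N:1]=[N:8]2`

Start with the drawing. C4 carries the carbon with the two methyl groups, and it is also bonded to the imine nitrogen N2 and to N1. C3 carries a methylene group, the imine carbon C5 and N8. N1 and N8 are joined by a double bond, and this unit bridges C3 and C4. As drawn, the step is `CC1(C)C[C@@H:3]2[CH:5]=[N:2][C@H:4]1[N:1]=[N:8]2>>CC1(C)C[CH:3]=[CH:5][N:2]=[CH:4]1.[N:8]#[N:1]`. The step drawn here, read from left to right, is a retro-Diels-Alder loss of dinitrogen from the bicyclic adduct of an azine and an alkene. C3-N8 and N1-C4 break, and N1 and N8 leave as dinitrogen. C3-C5 rises to a double bond, C4-N2 rises to a double bond, N1-N8 rises to a triple bond, and N2-C5 drops to a single bond. What stays behind is a six-membered ring.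

The forecaster reasoned that the stability of dinitrogen would make the step strongly downhill. It also reasoned that the growing conjugated system would let both carbon-nitrogen bonds break in one event, so it expected one stage through one transition state. The transition state should then come early, with both carbon-nitrogen bonds only slightly stretched at the saddle. The forecaster expected N1-C4 to run ahead of C3-N8, with radical character developing on C4 next to the lone pair of N2. The forecaster judged that the two methyl groups and the nearby imine would do little to lower the barrier.

Now the calculation. Energies are given in electronic energy at B3LYP-D3(BJ)/def2-SVP in the gas phase, unless something else is named, and a barrier is counted from the minimum at the reactant end of the path. Bond orders are Wiberg bond orders in the IAO basis and charges are IAO charges.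

Take C3-N8 and N1-C4 on the way up. 25% into the stretch of the path in which the bonds change, the electronic energy at B3LYP-D3(BJ)/def2-SVP in the gas phase stands at 7.5 kcal/mol above the minimum at the reactant end of the path; C3-N8 is 1.85 Å long (bond order 0.57), N1-C4 is 1.77 Å long (0.62).

Where does the transition state lie? The transition state lies at 27% of the stretch of the path in which the bonds change. The blind forecast that the transition state would be early holds: judged by how far the bond changes have come at the transition state, 38% on average (under 40% early, over 60% late), the transition state is early; the per cent of the stretch says where it lies on the way, which is another measure.

Do C3-N8 and N1-C4 change together or one after the other? C3-N8 reaches half of its change at 32% of the stretch of the path in which the bonds change, and N1-C4 reaches half of its change at 36% of that stretch. The blind forecast that N1-C4 would change before C3-N8 along the path stays open: the calculation does not settle it.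

The forecast that the path would run in one stage holds: the path has a single stage.

How high is the barrier? The calculation finds a barrier in electronic energy above the minimum at the reactant end of the path at ωB97M-V/def2-TZVP//B3LYP-D3(BJ)/def2-SVP in the gas phase that comes to 10.8 kcal/mol. Beside that value stands a barrier in electronic energy above the minimum at the reactant end of the path at B3LYP-D3(BJ)/def2-SVP in the gas phase that comes to 7.5 kcal/mol. The blind forecast of 30.0 kcal/mol for the barrier in electronic energy above the minimum at the reactant end of the path at B3LYP-D3(BJ)/def2-SVP in the gas phase lies 22.5 kcal/mol over the calculated value.

Past the saddle, the bonds to watch are again C3-N8 and N1-C4. 97% into the stretch of the path in which the bonds change, the electronic energy at B3LYP-D3(BJ)/def2-SVP in the gas phase stands at 21.3 kcal/mol below the minimum at the reactant end of the path; C3-N8 is 2.57 Å long (bond order 0.05), N1-C4 is 2.44 Å long (0.06). The point at 97% of that stretch is not the path's end: its energy stands 11.8 kcal/mol above the minimum at the product end of the path. For the whole step the calculation gives a reaction energy in electronic energy between the minima at the two ends of the path at B3LYP-D3(BJ)/def2-SVP in the gas phase that comes to -33.1 kcal/mol.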